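Notes for later, starting from the drawing: `[CH2:6]=[S+:8][O-:9].C/[CH:3]=[CH:1]\c1cccc([N+](=O)[O-])c1>>C[C@H:3]1[CH2:6][S:8][O:9][C@H:1]1c1cccc([N+](=O)[O-])c1`. On the alkene, C1 carries the aryl ring with its nitro group in the meta position, and C3 carries a methyl group. On the other molecule, C6 is a bare methylene end bonded to S8, and O9 is the terminal oxygen on S8. Two bonds form, C6-C3 and O9-C1, and the product is a five-membered ring holding C1, C3, C6, S8 and O9. C6-S8 drops to a single bond, and so does C3-C1.

As drawn, from left to right, this step is a 1,3-dipolar cycloaddition of a sulfine (a thiocarbonyl oxide) to an alkene.

At the saddle point the reacting atoms form a ring of five atoms, and the shape is exo, with the methyl group as reference. That saddle point and the minima on both sides were optimised at B3LYP-D3(BJ)/def2-SVP, in gas phase; every other level below is a single point on those geometries. Open questions: how high is the barrier at the geometry's own level, what is the reaction energy there, and how far do both numbers differ from level to level?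

Barriers are counted from the separated molecules; unless something else is named they are given in electronic energy, in the gas phase, at B3LYP-D3(BJ)/def2-SVP. For the geometry's own level the calculation arrives at a barrier of 9.5 kcal/mol in electronic energy above the separated molecules at B3LYP-D3(BJ)/def2-SVP in the gas phase. Its counterpart for the whole step is a reaction energy of -44.6 kcal/mol in electronic energy between the separate, relaxed molecules of the two sides at B3LYP-D3(BJ)/def2-SVP in the gas phase.

Two neighbours by name come next, one on the same basis set and one on another. The neighbour on the same basis set has a barrier of 17.8 kcal/mol in electronic energy above the separated molecules at B3LYP/def2-SVP//B3LYP-D3(BJ)/def2-SVP in the gas phase. For the whole step this single point has a reaction energy of -37.2 kcal/mol in electronic energy between the separate, relaxed molecules of the two sides at B3LYP/def2-SVP//B3LYP-D3(BJ)/def2-SVP in the gas phase. Set against B3LYP-D3(BJ)/def2-SVP, B3LYP/def2-SVP//B3LYP-D3(BJ)/def2-SVP raises the barrier, counted from the separated molecules, by 8.3 kcal/mol, both in electronic energy in the gas phase.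

How far does the number move when only the basis set is swapped? That neighbour comes out at a barrier of 9.8 kcal/mol in electronic energy above the separated molecules at B3LYP-D3(BJ)/6-31G(d)//B3LYP-D3(BJ)/def2-SVP in the gas phase. Its reaction counterpart is a reaction energy of -43.8 kcal/mol in electronic energy between the separate, relaxed molecules of the two sides at B3LYP-D3(BJ)/6-31G(d)//B3LYP-D3(BJ)/def2-SVP in the gas phase. Set against B3LYP-D3(BJ)/def2-SVP, B3LYP-D3(BJ)/6-31G(d)//B3LYP-D3(BJ)/def2-SVP moves the barrier, counted from the separated molecules, by 0.3 kcal/mol, which counts as about the same, both in electronic energy in the gas phase.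

Now a second functional, on two basis sets. The single point on the basis set just met delivers a barrier of 14.6 kcal/mol in electronic energy above the separated molecules at M06-2X/6-31G(d)//B3LYP-D3(BJ)/def2-SVP in the gas phase. Beside it stands a reaction energy of -53.5 kcal/mol in electronic energy between the separate, relaxed molecules of the two sides at M06-2X/6-31G(d)//B3LYP-D3(BJ)/def2-SVP in the gas phase. Set against B3LYP-D3(BJ)/def2-SVP, M06-2X/6-31G(d)//B3LYP-D3(BJ)/def2-SVP raises the barrier, counted from the separated molecules, by 5.1 kcal/mol, both in electronic energy in the gas phase.

The second basis set of this pair has a barrier of 20.8 kcal/mol in electronic energy above the separated molecules at M06-2X/def2-TZVP//B3LYP-D3(BJ)/def2-SVP in the gas phase. For the whole step there is a reaction energy of -37.2 kcal/mol in electronic energy between the separate, relaxed molecules of the two sides at M06-2X/def2-TZVP//B3LYP-D3(BJ)/def2-SVP in the gas phase. Set against B3LYP-D3(BJ)/def2-SVP, M06-2X/def2-TZVP//B3LYP-D3(BJ)/def2-SVP raises the barrier, counted from the separated molecules, by 11.3 kcal/mol, both in electronic energy in the gas phase.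

A third functional remains, on the geometry's own basis set. Its single point has a barrier of 15.4 kcal/mol in electronic energy above the separated molecules at ωB97X-D/def2-SVP//B3LYP-D3(BJ)/def2-SVP in the gas phase. The step as a whole comes to a reaction energy of -50.4 kcal/mol in electronic energy between the separate, relaxed molecules of the two sides at ωB97X-D/def2-SVP//B3LYP-D3(BJ)/def2-SVP in the gas phase. Set against B3LYP-D3(BJ)/def2-SVP, ωB97X-D/def2-SVP//B3LYP-D3(BJ)/def2-SVP raises the barrier, counted from the separated molecules, by 5.9 kcal/mol, both in electronic energy in the gas phase.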